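`c1csc([C:3]#[N+:9][O-:6])c1.[CH2:4]=[CH2:7]`

Five atoms make up the ring in which the bonds change: C3, N9 and O6 of the one molecule, C4 and C7 of the other. The reaction as drawn is `c1csc([C:3]#[N+:9][O-:6])c1.[CH2:4]=[CH2:7]>>c1csc([C:3]2=[N:9][O:6][CH2:7][CH2:4]2)c1`. The new bonds C3-C4 and O6-C7 close this ring, C3-N9 drops from a triple to a double bond, and C4-C7 drops to a single bond.

The step drawn here, read from left to right, is a 1,3-dipolar cycloaddition of a nitrile oxide to an alkene.

How high is the barrier of this step, and which number deserves that name? Does it move with the kind of energy? Does it move with the point from which it is counted?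

Start with one plain convention. The setting, unless another is named: electronic energy, ωB97M-V/def2-TZVP//B3LYP-D3(BJ)/def2-SVP, the gas phase, with a barrier measured from the separated molecules. For the step drawn, the calculation gives a barrier of 12.8 kcal/mol in electronic energy above the separated molecules at ωB97M-V/def2-TZVP//B3LYP-D3(BJ)/def2-SVP in the gas phase.

What happens as the kind of energy changes? Next comes zero-point energy, with a barrier of 14.0 kcal/mol in electronic energy with zero-point energy above the separated molecules at ωB97M-V/def2-TZVP//B3LYP-D3(BJ)/def2-SVP in the gas phase. Enthalpy brings a barrier of 13.2 kcal/mol in enthalpy above the separated molecules at ωB97M-V/def2-TZVP//B3LYP-D3(BJ)/def2-SVP in the gas phase. For free energy, the computed value is a barrier of 24.5 kcal/mol in free energy (harmonic, 1 atm) above the separated molecules at ωB97M-V/def2-TZVP//B3LYP-D3(BJ)/def2-SVP in the gas phase.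

The treatment of low modes after Grimme gives each vibration an entropy between that of a harmonic oscillator and that of a free rotor, closer to the rotor the softer the vibration, while zero-point energy and enthalpy stay harmonic. This treatment yields a barrier of 25.0 kcal/mol in free energy (low modes after Grimme, 1 atm) above the separated molecules at ωB97M-V/def2-TZVP//B3LYP-D3(BJ)/def2-SVP in the gas phase.

The standard state remains. Its change leads to a barrier of 22.6 kcal/mol in free energy (harmonic, 1 M) above the separated molecules at ωB97M-V/def2-TZVP//B3LYP-D3(BJ)/def2-SVP in the gas phase. Beside it stands a barrier of 23.1 kcal/mol in free energy (low modes after Grimme, 1 M) above the separated molecules at ωB97M-V/def2-TZVP//B3LYP-D3(BJ)/def2-SVP in the gas phase.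

From where is the climb counted? The calculation also arrives at a barrier of 15.7 kcal/mol in electronic energy above the complex of the two partners at ωB97M-V/def2-TZVP//B3LYP-D3(BJ)/def2-SVP in the gas phase. The same zero gives a barrier of 18.0 kcal/mol in free energy (low modes after Grimme, 1 atm) above the complex of the two partners at ωB97M-V/def2-TZVP//B3LYP-D3(BJ)/def2-SVP in the gas phase.

How far apart do the two zeros lie in the geometry calculation itself? Counted from the complex of the two partners the barrier in electronic energy at B3LYP-D3(BJ)/def2-SVP in the gas phase is 4.3 kcal/mol higher than counted from the separated molecules. The depth of the complex is no sharp number here: in a double-zeta basis close partners borrow each other's basis functions, and that lowers both the complex and the transition state by a few kcal/mol against the separated molecules.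

Where does the step lead? The step has a reaction energy of -40.1 kcal/mol in electronic energy between the minima at the two ends of the path at B3LYP-D3(BJ)/def2-SVP in the gas phase. It also has a reaction energy of -48.3 kcal/mol in electronic energy between the minima at the two ends of the path at ωB97M-V/def2-TZVP//B3LYP-D3(BJ)/def2-SVP in the gas phase.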